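What did the forecaster have in hand, and what was missing? It had the drawn structures, the list of bonds that change, and the method to be used; it had no energy, no length and no charge from the calculation. The reactant `C#CC[CH:2]1[O:4][O:8]1` is a three-membered ring made of C2, O4 and O8, with a propargyl chain on C2. The product `C#CC/[CH:2]=[O+:4]\[O-:8]` is an open chain in which O4 bears a formal positive charge and O8 a formal negative one. Reading the two drawings side by side, C2-O8 breaks, and C2-O4 rises to a double bond.

The forecaster reasoned that the ring is strongly bonded and that the open product should be the less stable of the two. From an uphill step it expected a transition state that would look like the product, and it guessed a late one. The forecaster thought the propargyl chain would act like a plain alkyl group, since a methylene separates the alkyne from the reacting carbon. It expected that C2-O8 would have to stretch a long way before the new pi system could pay anything back, and it guessed its barrier and its length for that bond accordingly.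

What has to be known at the start is the geometry. How long is the breaking bond in the ring, and how long at the saddle point? The optimised structures show C2-O8 at 1.38 Å at the reactant end of the path and then C2-O8 at 1.99 Å at the transition state. On that distance, the forecast of 2.05 Å for C2-O8 is 0.06 Å longer than the calculated value and counts as a hit.

A length alone does not say how much bonding is left, and a definition is needed for that: the charges are IAO charges and the bond orders are of Wiberg's kind, in the IAO basis, at B3LYP-D3(BJ)/def2-SVP. The saddle point carries a C2-O8 bond order of 0.42 at the transition state, beside a C2-O4 bond order of 1.40. Where does the charge sit? The terminal oxygen has -0.22 e on O8 at the reactant end of the path and -0.39 e on O8 at the transition state, while the carbon has 0.31 e on C2 at the reactant end of the path and 0.29 e on C2 at the transition state. How far along its own change is the breaking bond? C2-O8 stands at 92% of its change in bond order. Now the position of the saddle point on the path: the blind forecast that the transition state would be late holds: this is a late transition state.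

What remains is the height, and an energy needs its convention stated: what follows is electronic energy at ωB97M-V/def2-TZVP on geometries from B3LYP-D3(BJ)/def2-SVP in the gas phase wherever nothing else is named, with each barrier counted from the minimum at the reactant end of the path. Between the ring and the open chain the calculation finds a reaction energy in electronic energy between the minima at the two ends of the path at ωB97M-V/def2-TZVP//B3LYP-D3(BJ)/def2-SVP in the gas phase that comes to 26.6 kcal/mol. The climb to the saddle point comes out as a barrier in electronic energy above the minimum at the reactant end of the path at ωB97M-V/def2-TZVP//B3LYP-D3(BJ)/def2-SVP in the gas phase that comes to 50.4 kcal/mol. The blind forecast of 45.0 kcal/mol for the barrier in electronic energy above the minimum at the reactant end of the path at ωB97M-V/def2-TZVP//B3LYP-D3(BJ)/def2-SVP in the gas phase lies 5.4 kcal/mol under the calculated value.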